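Good, let us look at the step as drawn: `CC[C@@:9]1(c2cccc(Cl)c2)[CH2:5][C:1](=O)[O:2]1>>CC[C:9](c1cccc(Cl)c1)=[CH2:5].O=[C:1]=[O:2]`. What do you see around the reacting atoms? The reactant has a four-membered ring. C9 carries an ethyl group and a chlorophenyl ring. C5 is a methylene, joined to both C9 and C1. C1 is the carbonyl carbon, and O2 is the ring oxygen, joined to C1 and C9.

Now compare the two sides. C5-C1 breaks and C9-O2 breaks. C5-C9 rises to a double bond, and O2-C1 rises to a double bond. So C1 leaves with O2 and the carbonyl oxygen as carbon dioxide, while C9 and C5 remain as the alkene, with both substituents still on C9. As drawn, from left to right, this step is a loss of carbon dioxide from a beta-lactone ([2+2] cycloreversion to an alkene).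

How high is the saddle point between these two ends? And when you say "the barrier", which number do you mean? Barriers are counted from the reactant at its lowest located minimum; unless something else is named they are given in electronic energy, in the gas phase, at ωB97M-V/def2-TZVP//B3LYP-D3(BJ)/def2-SVP. On that footing, the step has a barrier of 39.1 kcal/mol in electronic energy above the reactant at its lowest located minimum at ωB97M-V/def2-TZVP//B3LYP-D3(BJ)/def2-SVP in the gas phase.

Now go through the kinds of energy, one at a time. What happens with zero-point energy included? The step then shows a barrier of 36.9 kcal/mol in electronic energy with zero-point energy above the reactant at its lowest located minimum at ωB97M-V/def2-TZVP//B3LYP-D3(BJ)/def2-SVP in the gas phase.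

The enthalpy of activation is the enthalpy difference between the transition state and the reactant, which includes zero-point and thermal energy and the pressure-volume term. For this step, the calculation arrives at a barrier of 37.3 kcal/mol in enthalpy above the reactant at its lowest located minimum at ωB97M-V/def2-TZVP//B3LYP-D3(BJ)/def2-SVP in the gas phase.

And the free energy? Here you meet a barrier of 35.9 kcal/mol in free energy (harmonic, 1 atm) above the reactant at its lowest located minimum at ωB97M-V/def2-TZVP//B3LYP-D3(BJ)/def2-SVP in the gas phase. What about the treatment of the low modes? That version comes to a barrier of 36.3 kcal/mol in free energy (low modes after Grimme, 1 atm) above the reactant at its lowest located minimum at ωB97M-V/def2-TZVP//B3LYP-D3(BJ)/def2-SVP in the gas phase.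

There remains the standard state. The harmonic treatment now stands at a barrier of 35.9 kcal/mol in free energy (harmonic, 1 M) above the reactant at its lowest located minimum at ωB97M-V/def2-TZVP//B3LYP-D3(BJ)/def2-SVP in the gas phase. Its partner with the Grimme treatment stands at a barrier of 36.3 kcal/mol in free energy (low modes after Grimme, 1 M) above the reactant at its lowest located minimum at ωB97M-V/def2-TZVP//B3LYP-D3(BJ)/def2-SVP in the gas phase.

Next, keep the structures and change the method of computing the energy. With the saddle point and the minima on both sides kept as optimised at B3LYP-D3(BJ)/def2-SVP, the barrier in electronic energy above the reactant at its lowest located minimum in the gas phase comes to 33.2 kcal/mol at B3LYP-D3(BJ)/def2-SVP, 32.7 kcal/mol at B3LYP/6-31G(d), 29.2 kcal/mol at B3LYP-D3(BJ)/def2-TZVP, 41.4 kcal/mol at ωB97X-D/def2-SVP and 39.1 kcal/mol at ωB97M-V/def2-TZVP.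

How does each of these stand against the level that produced the geometries? Take them in turn. To begin with, set against B3LYP-D3(BJ)/def2-SVP, B3LYP/6-31G(d)//B3LYP-D3(BJ)/def2-SVP moves the barrier, counted from the reactant at its lowest located minimum, by 0.4 kcal/mol, which counts as about the same, both in electronic energy in the gas phase. Next, set against B3LYP-D3(BJ)/def2-SVP, B3LYP-D3(BJ)/def2-TZVP//B3LYP-D3(BJ)/def2-SVP lowers the barrier, counted from the reactant at its lowest located minimum, by 4.0 kcal/mol, both in electronic energy in the gas phase. Finally, set against B3LYP-D3(BJ)/def2-SVP, ωB97X-D/def2-SVP//B3LYP-D3(BJ)/def2-SVP raises the barrier, counted from the reactant at its lowest located minimum, by 8.2 kcal/mol, both in electronic energy in the gas phase.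

So where does the step lead, once you are past the saddle point? The step shows a -13.6 kcal/mol reaction energy in electronic energy between the minima at the two ends of the path at B3LYP-D3(BJ)/def2-SVP in the gas phase. The path ends with a -10.8 kcal/mol reaction energy in electronic energy between the minima at the two ends of the path at ωB97M-V/def2-TZVP//B3LYP-D3(BJ)/def2-SVP in the gas phase.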